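`Clc1ccc([CH:6]=[N+:2]=[N-:9])cc1.N#CC[C:8]#[CH:7]>>N#CC[C:8]1=[CH:7][N:9]=[N:2][C@@H:6]1c1ccc(Cl)cc1`

`[CH2:6]=[N+:2]=[N-:9].N#CC[C:8]#[CH:7]>>N#CC[C:8]1=[CH:7][N:9]=[N:2][CH2:6]1`

As drawn, from left to right, either reaction is a 1,3-dipolar cycloaddition of a diazo compound to an alkyne.

One change separates the two structures: the group on C6 of the diazo compound is 4-chlorophenyl in the 4-chlorophenyl member and hydrogen in the hydrogen member. C6 also carries one further hydrogen in both. So the hydrogen member starts from plain diazomethane, and the 4-chlorophenyl member starts from the diazomethane with an aryl ring on its carbon, chlorine para to the ring position bonded to C6. Note for later: the changed group stands directly on a reacting atom, C6. In both members the diazo chain runs C6, N2, N9, with N9 at the end.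

The partner is the same in both: a terminal alkyne, C7 bearing hydrogen and C8 bearing a cyanomethyl group, with the cyano group two atoms away from the triple bond. Both members make the same changes. C6-C8 forms and N9-C7 forms, and nothing breaks as drawn. C6-N2 drops to a single bond. C8-C7 drops from a triple to a double bond.

The products are five-membered rings of C6, C8, C7, N9 and N2. C8 keeps the cyanomethyl group and C7 keeps its hydrogen. In the hydrogen member C6 is a ring methylene. In the 4-chlorophenyl member C6 holds the aryl ring and one hydrogen, and is drawn as one defined stereocentre.

Either member's barrier starts from the separated molecules; no structure is optimised anew for the other kind of energy: geometries and harmonic frequencies are those of B3LYP-D3(BJ)/def2-SVP; every barrier below is computed at B3LYP-D3(BJ)/def2-SVP in the gas phase; at 1.0 kcal/mol or less a gap counts as too close to call; to get the zero-point-corrected energy, the harmonic vibrations' zero-point energy is added to the electronic energy.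

The barriers in electronic energy are 9.1 kcal/mol for the 4-chlorophenyl member and 11.5 kcal/mol for the hydrogen member: the two lie 2.4 kcal/mol apart, and the 4-chlorophenyl member has the lower barrier.

In the zero-point-corrected energy the barrier is 10.2 kcal/mol for the 4-chlorophenyl member and 13.1 kcal/mol for the hydrogen member; between the two lies a gap of 2.9 kcal/mol, the 4-chlorophenyl member being the lower.

Between electronic energy and the zero-point-corrected energy the two barriers move by +1.1 kcal/mol (the 4-chlorophenyl member) and +1.6 kcal/mol (the hydrogen member); the gap, the hydrogen member's barrier less the 4-chlorophenyl member's, goes from +2.4 kcal/mol to +2.9 kcal/mol: a move of 0.5 kcal/mol.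

Over 560 counted pairs, made of 484 reactions of this class, by size, the median move is 1.1 kcal/mol for a barrier and 0.2 kcal/mol for a gap, and eight gaps of ten move by 0.3 kcal/mol or less; of the 403 pairs whose gap is called in electronic energy, the order in the zero-point-corrected energy is the same in 387, the reverse in none and too close to call in 16; this pair is one of those counted.

When a further pair of the class is taken up, the gap in electronic energy stands for the gap in the zero-point-corrected energy, give or take 0.3 kcal/mol in eight cases of ten; a single barrier is another matter: its median move, 1.1 kcal/mol, is at least twice the gap's, 0.2 kcal/mol; these numbers are on the change of the kind of energy alone, not on how true the harmonic treatment is.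

Worked on this pair: a move of 0.5 kcal/mol, beyond the allowance of 0.3 kcal/mol; the 4-chlorophenyl member has the lower barrier in electronic energy and in the zero-point-corrected energy alike: the order holds.

How often such an estimate holds was counted on some computed cases of the class; for further cases it may hold less often.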